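`CC(C)CO[C:1](=[O:4])[N:5](C)[SiH3:9]`

Let us look at what is drawn around the reacting atoms. C1 carries an alkoxy group, a double bond to O4 and a single bond to N5. N5 carries a methyl group and the silyl group, and Si9 in that group bears three hydrogens. O4 is bonded to C1 alone. We write the step on the board: `CC(C)CO[C:1](=[O:4])[N:5](C)[SiH3:9]>>CC(C)CO/[C:1]([O:4][SiH3:9])=[N:5]\C`. As drawn, from left to right, this step is a 1,3-shift of a silyl group from nitrogen to oxygen.

So Si9-O4 forms and Si9-N5 breaks, while C1-O4 drops to a single bond and N5-C1 rises to a double bond.

From these structures alone, what would one expect? The forecaster pictured silicon bound to both N5 and O4 at the transition state, with its coordination expanded. It reasoned that silicon would add a ligand before losing one. The forecaster expected Si9-O4 to develop ahead of Si9-N5 on that account. The forecaster thought the small silyl group would pay no penalty in that arrangement. It judged the methyl group and the alkoxy group to be spectators with small effects. It argued that the silicon-oxygen bond gained would be somewhat stronger than the silicon-nitrogen bond lost, and it argued that the carbon-oxygen double bond lost would be a little stronger than the carbon-nitrogen double bond gained. The forecaster concluded that reactant and product would be of comparable stability, and that the transition state would sit near the midpoint. It expected a single smooth passage through one transition state with no detectable intermediate.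

Now we turn to the calculation. From here on, energies are given in electronic energy at B3LYP-D3(BJ)/def2-SVP in the gas phase and a barrier is counted from the minimum at the reactant end of the path, unless something else is named. Likewise, the bond orders are of Wiberg's kind, in the IAO basis.

We keep our eyes on Si9 and its two neighbours, O4 and N5. 50% into the stretch of the path in which the bonds change, the electronic energy at B3LYP-D3(BJ)/def2-SVP in the gas phase stands at 19.3 kcal/mol above the minimum at the reactant end of the path; Si9-O4 is 1.94 Å long (bond order 0.43), Si9-N5 is 2.01 Å long (0.48).

Where does the transition state lie? The transition state comes at 52% of the stretch of the path in which the bonds change.

How high is that saddle point? The calculation has a barrier of 17.1 kcal/mol at ωB97M-V/def2-TZVP//B3LYP-D3(BJ)/def2-SVP in the gas phase, in electronic energy, above the minimum at the reactant end of the path. Beside it stands a barrier of 19.4 kcal/mol at B3LYP-D3(BJ)/def2-SVP in the gas phase, in electronic energy, above the minimum at the reactant end of the path. The blind forecast of 27.0 kcal/mol for the barrier in electronic energy above the minimum at the reactant end of the path at B3LYP-D3(BJ)/def2-SVP in the gas phase turned out 7.6 kcal/mol too high.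

As for the character of the saddle point, the blind forecast that the transition state would be central holds: at the transition state the two forming and breaking bonds stand, on average, at 56% of their change in bond order; under 40% counts as early and over 60% as late, so it is central; the per cent of the stretch measures something else, the place on the way. The blind forecast that the path would run in one stage holds: along the path the bonds change in one stage.

In what sequence do Si9-O4 and Si9-N5 change? Si9-O4 has made half of its change by 45% of the stretch of the path in which the bonds change, and Si9-N5 has made half of its change by 53% of that stretch. The blind forecast that Si9-O4 would change before Si9-N5 along the path has the numbers leaning its way: they put Si9-O4 ahead, though not by enough on every measure for a firm call.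

We return to Si9 and read its bonds to O4 and N5 once more. 98% into the stretch of the path in which the bonds change, the electronic energy at B3LYP-D3(BJ)/def2-SVP in the gas phase stands at 14.1 kcal/mol above the minimum at the reactant end of the path; Si9-O4 is 1.74 Å long (bond order 0.68), Si9-N5 is 2.54 Å long (0.13). The calculation arrives at a reaction energy of 13.1 kcal/mol at B3LYP-D3(BJ)/def2-SVP in the gas phase, in electronic energy, between the minima at the two ends of the path. At this level the product lies higher, relative to the reactant, than the forecaster's guess of comparable stability would put it.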